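`[CH2:9]=[S+:7][O-:3].C[C:5](C)=[CH:1]C(F)(F)F>>C[C:5]1(C)[O:3][S:7][CH2:9][C@@H:1]1C(F)(F)F`

`[CH2:9]=[S+:7][O-:3].C[C:5](C)=[CH:1]c1cccnc1>>C[C:5]1(C)[O:3][S:7][CH2:9][C@@H:1]1c1cccnc1`

As drawn, from left to right, either reaction is a 1,3-dipolar cycloaddition of a sulfine (a thiocarbonyl oxide) to an alkene.

Both reactions use the same sulfine, and in both the same bonds change. In the sulfine, the methylene carbon C9 is double-bonded to sulfur S7, which carries a formal plus charge, and S7 is single-bonded to oxygen O3, which carries a formal minus charge. Each alkene has a carbon-carbon double bond, C1-C5. C5 bears two methyl groups, and C1 bears one hydrogen and one further group. Two bonds form: C9-C1 and O3-C5. Nothing is drawn as breaking apart. C9-S7 drops to a single bond, and C1-C5 drops to a single bond. The one group that is changed stands on C1. The trifluoromethyl member has a trifluoromethyl group there, three fluorines on one carbon. The 3-pyridyl member has a pyridine ring there, joined to C1 through a ring carbon one atom removed from the ring nitrogen. The group therefore sits directly on an atom that takes on a new bond, C9-C1. Each product is a saturated ring of five atoms, in the order O3, S7, C9, C1, C5, with neutral sulfur and oxygen. C5 keeps its two methyl groups, and C1 keeps its hydrogen and the member's group.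

Electronic energy and the level B3LYP-D3(BJ)/def2-SVP apply to every barrier here; which barrier is the lower is said only for gaps over 1.0 kcal/mol; for either member a barrier is the height above the separated molecules; no structure is optimised anew in the solvent model: the geometries are the gas-phase ones.

The trifluoromethyl member's barrier stands at 5.9 kcal/mol and the 3-pyridyl member's at 7.4 kcal/mol in the gas phase; the trifluoromethyl member's is the lower by 1.5 kcal/mol.

In a conductor-like polarizable continuum model of acetonitrile the barrier is 8.7 kcal/mol for the trifluoromethyl member and 9.7 kcal/mol for the 3-pyridyl member: 1.0 kcal/mol apart, and so too close to call.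

With the change of medium the trifluoromethyl member's barrier moves by +2.8 kcal/mol and the 3-pyridyl member's by +2.3 kcal/mol: the gap (the 3-pyridyl member's barrier less the trifluoromethyl member's) goes from +1.5 kcal/mol to +1.0 kcal/mol and so moves by 0.5 kcal/mol.

Among 436 counted pairs that 356 reactions of the class form, a gap moves by 0.7 kcal/mol in the median where a barrier moves by 2.2 kcal/mol (sizes alone), and by 1.1 kcal/mol or less in eight pairs of ten; the order that is called in the gas phase, in 297 pairs, stands in the conductor-like model of acetonitrile in 252, is turned round in none and is too close to call in 45; the count takes in this pair too.

If a further pair of this class is in question, the gap in the gas phase stands for the gap in the conductor-like model of acetonitrile, give or take 1.1 kcal/mol in eight cases of ten; a single barrier is another matter: its median move, 2.2 kcal/mol, is at least twice the gap's, 0.7 kcal/mol; what is counted is what the change of medium does to a pair's gap, not the error of the continuum model.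

The gap of this pair moves by 0.5 kcal/mol, which lies within the 1.1 kcal/mol that covers eight cases of ten; and the order that is called in the gas phase cannot be called in the conductor-like model of acetonitrile.

How often such an estimate holds was counted on some computed cases of the class; for further cases it may hold less often.

Oxidised sulfur needs a larger basis than def2-SVP. B3LYP-D3(BJ)/def2-SVP puts the gas-phase barriers too low: on the same geometries ωB97M-V/def2-TZVP gives 17.3 kcal/mol for the trifluoromethyl member and 18.2 kcal/mol for the 3-pyridyl member.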